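`C[C:3]1(C)[C:4](=O)[O:9][C@@H:5]1c1ccccc1Cl>>C[C:3](C)=[CH:5]c1ccccc1Cl.O=[C:4]=[O:9]`
`C[C:3]1(C)[C:4](=O)[O:9][C@@H:5]1c1ccncc1>>C[C:3](C)=[CH:5]c1ccncc1.O=[C:4]=[O:9]`

The pair shown is made of two reactions of a single class: each time, from left to right as drawn, a loss of carbon dioxide from a beta-lactone ([2+2] cycloreversion to an alkene).

The single change between the two structures is the group on C5: the 2-chlorophenyl member has a benzene ring with chlorine on the carbon next to the point of attachment, and the 4-pyridyl member has a pyridine ring attached through the carbon opposite its nitrogen. On the left-hand side of each reaction stands one molecule, a four-membered lactone ring with one ring oxygen. Its ring atoms are C3, bearing two methyl groups; C4, the carbonyl carbon; O9; and C5, bearing one hydrogen and the changed group. On the right-hand side stand two molecules, an alkene and carbon dioxide. In both reactions C3-C4 breaks and C5-O9 breaks. C3-C5 rises to a double bond, that of the alkene. O9-C4 rises to a double bond, and C4 with its two oxygens is the carbon dioxide. The changed group sits directly on C5, an atom whose bonds change, on both sides of each reaction. The chlorine of the 2-chlorophenyl member and the nitrogen of the 4-pyridyl member stand further off, each on or in the ring of that group.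

At neither level is a structure relaxed again: reactants and products stand as optimised at B3LYP-D3(BJ)/def2-SVP; lower means further towards the negative; at 1.0 kcal/mol or less apart, two reaction energies are too close to call; either member's reaction energy is a difference between the separate, relaxed molecules of the two sides: right-hand side less left-hand side; what is compared throughout is the electronic reaction energy in the gas phase.

Taken at B3LYP/def2-SVP, the reaction energy is -14.1 kcal/mol in the 2-chlorophenyl member's case and -16.0 kcal/mol in the 4-pyridyl member's; the 4-pyridyl member's reaction energy is the lower of the two, by 1.9 kcal/mol.

For the reaction energy at B3LYP-D3(BJ)/def2-SVP the calculation returns -8.0 kcal/mol for the 2-chlorophenyl member and -10.9 kcal/mol for the 4-pyridyl member; the two differ by 2.9 kcal/mol, with the 4-pyridyl member the lower.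

Run the 4-pyridyl member's reaction forwards and the 2-chlorophenyl member's backwards, on paper: the energy of that exchange is the 4-pyridyl member's reaction energy less the 2-chlorophenyl member's.

On going from B3LYP/def2-SVP to B3LYP-D3(BJ)/def2-SVP the reaction energy of the 2-chlorophenyl member shifts by +6.1 kcal/mol, the one of the 4-pyridyl member by +5.1 kcal/mol; the difference was -1.9 kcal/mol and becomes -2.9 kcal/mol: a change of 1.0 kcal/mol.

The count for this class covers 196 pairs built from 106 reactions: one reaction energy shifts by 4.1 kcal/mol and a pair's difference by 0.2 kcal/mol (median sizes); in eight pairs out of ten the difference changes by 0.6 kcal/mol at most; ranking is possible at B3LYP/def2-SVP for 140 pairs: at B3LYP-D3(BJ)/def2-SVP the ranking comes out the same in 138, opposite in none, too close to call in 2; the pairs counted for the class include this pair.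

In the case of one more pair from this class, no correction is applied: the difference at B3LYP/def2-SVP is taken over at B3LYP-D3(BJ)/def2-SVP, and eight times out of ten that misses by 0.6 kcal/mol or less; in 138 of the 140 ranked pairs the lower member stays the same; for a single reaction energy the median shift is 4.1 kcal/mol: at least twice a difference's 0.2 kcal/mol; the accuracy of either level is not what these counts test.

This pair: a change of 1.0 kcal/mol in the difference, outside the 0.6 kcal/mol that covers eight pairs in ten; the ranking is the same both times: the 4-pyridyl member lies lower at B3LYP/def2-SVP and at B3LYP-D3(BJ)/def2-SVP.

How often such an estimate holds was counted on some computed cases of the class; for further cases it may hold less often.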